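The bonds to be made and broken are read off the labels of `CC(=O)OC[C:4](COC(C)=O)=[O+:1][O-:3].[NH3:8]>>CC(=O)OC[C:4](COC(C)=O)([O:1][OH:3])[NH2:8]`: C4-N8 and O3-H8 are new on the product side, and N8-H8 is gone. As drawn, from left to right, this step is an addition of an N-H bond across a carbonyl oxide. The left side holds two molecules. One is the carbonyl oxide, whose carbon C4 is double-bonded to O1; O1 carries a formal positive charge, and the terminal oxygen O3 attached to it carries a formal negative charge. C4 also bears two identical acetoxymethyl arms, each joined to C4 through its methylene carbon. The other molecule is ammonia, with N8 as its nitrogen and H8 as the one of its three hydrogens that changes partner. The right side holds a single molecule. In it, C4-N8 joins the former ammonia nitrogen to the former carbonyl oxide carbon, and N8 is part of an amino group with two hydrogens. C4-O1 drops to a single bond. O3 carries the former H8, which makes O1 and O3 a hydroperoxy group on C4, and neither oxygen bears a formal charge on this side. C4 has three bonded neighbours on the left and four on the right. N8 has three on each side, with C4 in the place of H8.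

Everything here is at B3LYP-D3(BJ)/def2-SVP in the gas phase, the geometries and harmonic frequencies too; a reaction energy here is the product side's energy less the reactant side's, taken between the separate, relaxed molecules of the two sides; in this class two molecules become one; 298.15 K, every species an ideal gas at 1 atm; the entropy term means minus the temperature times the entropy of the product side less that of the reactant side, so lost entropy shows as a plus. The electronic reaction energy of this step, -53.0 kcal/mol, becomes -37.2 kcal/mol in free energy: the correction amounts to +15.8 kcal/mol. One molecule is left where two moved and turned freely, their lost motion now vibration: the entropy term alone comes to +12.2 kcal/mol; zero-point energy and thermal enthalpy make up the other +3.6 kcal/mol of the correction. Taking every class together, over 30,148 computed steps in which two molecules become one, none larger than 28 non-hydrogen atoms, the corrections have +18.1 kcal/mol as their median, and four in five of them lie from +16.0 kcal/mol to +19.8 kcal/mol; without a class to go by, the rule by the count of molecules gives the estimate: the electronic reaction energy plus 18.1 kcal/mol, with a margin of 2.1 kcal/mol. That count is mostly of cycloadditions, though, and a whole class of any kind can lie outside its margin, often at about 15 kcal/mol. Within the class, over 41 counted steps, the correction has its median at +15.8 kcal/mol; +13.9 kcal/mol to +17.2 kcal/mol holds four of five; this step's own correction lies inside that range. Knowing the class sharpens the estimate: add 15.8 kcal/mol to the electronic reaction energy of a further step to reach the one in free energy, margin 1.9 kcal/mol (that range's widest reach from the median: at least four in five of the counted corrections are inside that margin); the margins told here describe the correction's spread, not the reaction energy's accuracy. Worked on this step, the rule by the count of molecules gives -34.9 kcal/mol; the calculation has -37.2 kcal/mol; the two lie 2.3 kcal/mol apart, outside the count's margin of 2.1 kcal/mol. The class's rule on this step: -53.0 kcal/mol plus 15.8 kcal/mol gives -37.2 kcal/mol, which is the computed value to the tenth; on this step the class's rule is the closer of the two.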